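Notes for later, on what the barrier means for one saddle point.

Start from the drawing. The alkyne `[CH:9]#[C:8]C(C)(C)c1ccc(F)cc1` has a hydrogen on its end carbon, C9, and the inner carbon, C8, is bonded to a quaternary carbon carrying two methyl groups and a phenyl ring with fluorine in the para position. The partner `C[B:7](Cl)[Cl:5]` has one methyl group and two chlorines on boron, B7. The step as drawn is `CC(C)(c1ccc(F)cc1)[C:8]#[CH:9].C[B:7](Cl)[Cl:5]>>CC(C)(c1ccc(F)cc1)/[C:8](=[CH:9]/[Cl:5])[B:7](C)Cl`. As drawn, from left to right, this step is a haloboration of an alkyne, boron and the halogen adding to one side over four centres. Read across the arrow: C8-B7 forms, C9-Cl5 forms and B7-Cl5 breaks. C8-C9 is drawn triple on the left and double on the right. B7 keeps its methyl group and its other chlorine.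

How high is the saddle point of this step? What number do I write down when someone asks for the barrier? Which choices does that number hang on, and how far does it shift with each one?

A starting point comes first: here the level is ωB97M-V/def2-TZVP//B3LYP-D3(BJ)/def2-SVP in the gas phase, energies are told in electronic energy and a barrier is measured from the separated molecules, save where something else is named. The calculation arrives at a barrier of 19.2 kcal/mol at ωB97M-V/def2-TZVP//B3LYP-D3(BJ)/def2-SVP in the gas phase, in electronic energy, above the separated molecules.

Now the kind of energy, one term at a time. Which way does each term push the number, and by how much? Zero-point energy is the vibrational energy that a molecule keeps even at absolute zero. With that term included, the saddle point stands at a barrier of 20.3 kcal/mol at ωB97M-V/def2-TZVP//B3LYP-D3(BJ)/def2-SVP in the gas phase, in electronic energy with zero-point energy, above the separated molecules. The barrier, counted from the separated molecules, rises by 1.1 kcal/mol when electronic energy with zero-point energy takes the place of electronic energy at B3LYP-D3(BJ)/def2-SVP in the gas phase.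

Enthalpy is the next kind, with a barrier of 19.7 kcal/mol at ωB97M-V/def2-TZVP//B3LYP-D3(BJ)/def2-SVP in the gas phase, in enthalpy, above the separated molecules. The barrier, counted from the separated molecules, moves by 0.5 kcal/mol when enthalpy takes the place of electronic energy at B3LYP-D3(BJ)/def2-SVP in the gas phase: the two values count as about the same.

Free energy opens with a barrier of 34.4 kcal/mol at ωB97M-V/def2-TZVP//B3LYP-D3(BJ)/def2-SVP in the gas phase, in free energy (harmonic, 1 atm), above the separated molecules. The barrier, counted from the separated molecules, rises by 15.2 kcal/mol when free energy (harmonic, 1 atm) takes the place of electronic energy at B3LYP-D3(BJ)/def2-SVP in the gas phase. The treatment of the low modes is the next choice, and it brings a barrier of 35.0 kcal/mol at ωB97M-V/def2-TZVP//B3LYP-D3(BJ)/def2-SVP in the gas phase, in free energy (low modes after Grimme, 1 atm), above the separated molecules. Then comes the standard state, where the harmonic treatment has a barrier of 32.5 kcal/mol at ωB97M-V/def2-TZVP//B3LYP-D3(BJ)/def2-SVP in the gas phase, in free energy (harmonic, 1 M), above the separated molecules. The same change of standard state with the other treatment of the low modes leaves a barrier of 33.1 kcal/mol at ωB97M-V/def2-TZVP//B3LYP-D3(BJ)/def2-SVP in the gas phase, in free energy (low modes after Grimme, 1 M), above the separated molecules.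

Now the level of theory. What does another level make of the same structures? Keeping the structures of the saddle point and of the minima on both sides as B3LYP-D3(BJ)/def2-SVP gave them, the barrier in electronic energy above the separated molecules in the gas phase is 15.3 kcal/mol at B3LYP-D3(BJ)/def2-SVP, 17.6 kcal/mol at M06-2X/6-31G(d), 12.6 kcal/mol at PBE0-D3(BJ)/def2-SVP, 16.1 kcal/mol at PBE0-D3(BJ)/def2-TZVP and 19.2 kcal/mol at ωB97M-V/def2-TZVP. Going through the swaps one at a time, in electronic energy in the gas phase, the change from B3LYP-D3(BJ)/def2-SVP to M06-2X/6-31G(d)//B3LYP-D3(BJ)/def2-SVP raises the barrier, counted from the separated molecules, by 2.3 kcal/mol. Second, in electronic energy in the gas phase, the change from B3LYP-D3(BJ)/def2-SVP to PBE0-D3(BJ)/def2-SVP//B3LYP-D3(BJ)/def2-SVP lowers the barrier, counted from the separated molecules, by 2.7 kcal/mol. Third, in electronic energy in the gas phase, the change from B3LYP-D3(BJ)/def2-SVP to PBE0-D3(BJ)/def2-TZVP//B3LYP-D3(BJ)/def2-SVP moves the barrier, counted from the separated molecules, by 0.8 kcal/mol: the two values count as about the same.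

The medium is the last choice to vary. Acetonitrile comes in two continuum treatments. In one, at B3LYP-D3(BJ)/def2-SVP, in electronic energy, a conductor-like polarizable continuum model of acetonitrile in place of the gas phase lowers the barrier, counted from the separated molecules, by 2.7 kcal/mol. In the other, at B3LYP-D3(BJ)/def2-SVP, in electronic energy, the SMD (solvation model based on density) continuum model of acetonitrile in place of the gas phase lowers the barrier, counted from the separated molecules, by 2.6 kcal/mol. Toluene comes in the same two. With the first, at B3LYP-D3(BJ)/def2-SVP, in electronic energy, a conductor-like polarizable continuum model of toluene in place of the gas phase lowers the barrier, counted from the separated molecules, by 1.4 kcal/mol. With the second, at B3LYP-D3(BJ)/def2-SVP, in electronic energy, the SMD (solvation model based on density) continuum model of toluene in place of the gas phase moves the barrier, counted from the separated molecules, by 0.8 kcal/mol: the two values count as about the same.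

Where does the step lead? The step shows a -9.4 kcal/mol reaction energy at B3LYP-D3(BJ)/def2-SVP in the gas phase, in electronic energy, between the minima at the two ends of the path. The path has a -7.5 kcal/mol reaction energy at ωB97M-V/def2-TZVP//B3LYP-D3(BJ)/def2-SVP in the gas phase, in electronic energy, between the minima at the two ends of the path.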